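The bonds to be made in `[N-:1]=[N+:6]=[O:8].c1ccc(C[C:4]#[CH:7])nc1>>c1ccc(C[c:4]2[n:1][n:6][o:8][cH:7]2)nc1` are O8-C7 and N1-C4, and no pair of atoms bonded on the left is parted on the right. The step drawn here, read from left to right, is a 1,3-dipolar cycloaddition of nitrous oxide to an alkyne. Nitrous oxide is the open chain N1, N6, O8, drawn with two double bonds, a formal negative charge on the terminal nitrogen N1 and a formal positive charge on the central nitrogen N6; the terminal atom O8 carries no formal charge. The other reactant is a terminal alkyne whose triple bond joins C7 and C4. C7 bears one hydrogen. C4 bears a methylene group, which links it to the ring carbon next to the nitrogen of a pyridine ring. The product is one neutral molecule, an oxadiazole: a five-membered ring in the sequence C4, N1, N6, O8, C7, with C7 bonded back to C4. O8-N6 drops to a single bond, and C7-C4, triple in the alkyne, is a ring bond of the product. The oxygen O8 is bonded to the hydrogen-bearing carbon C7, and the nitrogen N1 to C4, the carbon with the methylene group. The formal charges of nitrous oxide are absent from the product. The energies are electronic, in the gas phase; the geometries come from B3LYP-D3(BJ)/def2-SVP and stay the same at both levels; reaction energies are differences between the separate, relaxed molecules of the two sides. From B3LYP-D3(BJ)/def2-SVP to B3LYP-D3(BJ)/def2-TZVP this step's reaction energy goes from -45.6 kcal/mol to -39.5 kcal/mol, a shift of +6.1 kcal/mol. Within the class, over 119 counted steps, shifts run from +5.3 kcal/mol to +6.3 kcal/mol in eight cases of ten, with a median of +5.8 kcal/mol; this step is among those counted and lies inside that span. Given a further step of the class, the class's rule gives that step's reaction energy at B3LYP-D3(BJ)/def2-TZVP as the one at B3LYP-D3(BJ)/def2-SVP plus 5.8 kcal/mol; 0.5 kcal/mol is the margin (how far that span reaches from its median); the margin is on the shift between the two levels alone, not on how accurate either level is. Applied to this step, the rule turns -45.6 kcal/mol into -39.8 kcal/mol (plus 5.8 kcal/mol), where B3LYP-D3(BJ)/def2-TZVP gives -39.5 kcal/mol, a gap of 0.3 kcal/mol, inside the margin; if the 5.8 kcal/mol is left out, the gap comes to 6.1 kcal/mol.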